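Notes on the groups at and next to the reacting atoms, as drawn in `Fc1ccc([C:2]2=[C:6](Cl)[C:7](=[O:1])[C:10](=[O:8])[O:9]2)cc1>>[O+:8]#[C-:10].Fc1ccc([C:2](=[O:9])[C:6](Cl)=[C:7]=[O:1])cc1`.

The step drawn here, read from left to right, is a loss of carbon monoxide from a furan-2,3-dione to an alpha-oxoketene.

C10 is the carbonyl carbon of a cyclic ester group: O8 is double-bonded to it and O9 is its ring oxygen, with O9 also bonded to C2. C7 is a ketone carbon, double-bonded to O1 and bonded directly to C10, giving two carbonyl carbons side by side. C2 carries the para-fluorophenyl group and is double-bonded to C6, which carries the chlorine; C6 is also bonded to C7. The reactant's ring has five members: C2, C6, C7, C10 and O9.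

Two bonds break, O9-C10 and C10-C7, and C10 is common to both. That leaves C10 with O8 as its one neighbour, and this pair is the carbon monoxide, drawn with a triple bond, a positive charge on O8 and a negative charge on C10. The other product is an open chain. O9-C2 rises to a double bond, which gives a ketone carbon at C2, bonded to the para-fluorophenyl group and to C6. C6-C2 drops to a single bond. C7-C6 rises to a double bond. C7 then has two double bonds, one to C6 and one to O1, and is the ketene carbon.

The barriers told here are electronic energies, all at B3LYP-D3(BJ)/def2-SVP; each barrier stands above the reactant at its lowest located minimum; the geometries are those optimised in the gas phase, and a solvent model enters by single-point energies on them. For this step a barrier of 35.4 kcal/mol in the gas phase stands beside one of 37.0 kcal/mol in a conductor-like polarizable continuum model of toluene: a change of +1.6 kcal/mol. Taking the 368 counted steps of the class together, eight of ten shifts lie from +0.9 kcal/mol to +2.0 kcal/mol, around a median of +1.7 kcal/mol; this step belongs to those counted and lies within that span. Where a further step of this class comes in, the barrier in the gas phase plus 1.7 kcal/mol serves as the estimate of the one in the conductor-like model of toluene, the margin being 0.8 kcal/mol (so far does the span reach from its median); that margin is on the change of medium alone. On the present step 35.4 kcal/mol plus 1.7 kcal/mol comes out at 37.1 kcal/mol; in the conductor-like model of toluene the calculation finds 37.0 kcal/mol, so that 0.1 kcal/mol lies between the two, inside the margin; the barrier in the gas phase, left as it is, lies 1.6 kcal/mol from the value computed in the conductor-like model of toluene.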